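What happens in this step, `[H]/N=[C:4](/C)[C:3](C)(C)[C:5](N)=[O:1]>>[H]/N=[C:4](/C)[O:1][C:5](N)=[C:3](C)C`, and what do I carry from it to a further step of its kind?

Start with the drawing: the reactant is an open chain with an amide at one end and an imine at the other, and C3, which bears two methyl groups, links the amide carbon C5 to the imine carbon C4. The steps of one class all share one pattern of changing bonds between the same elements; in this step a carbon-oxygen bond forms, a carbon-carbon bond breaks, a carbon-carbon single bond becomes a double bond and a carbon-oxygen double bond becomes a single bond; the members are steps that start from one molecule, taken from two public data sets and computed anew. The class takes in which changing bonds share an atom and leaves out all else in a structure; in size the members go up to 10 non-hydrogen atoms.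

Now take the reacting atoms in turn. C5 bears an amino group and the doubly bonded oxygen O1. C4 bears a methyl group and a doubly bonded nitrogen that carries one hydrogen. O1 and C4 are unbonded in the reactant, three bonds apart along the chain through C5 and C3. The step turns this molecule into an isomer of it, and neither carries a formal charge. In the step the new bond C4-O1 forms and C3-C4 breaks, while C3-C5 rises to a double bond and C5-O1 drops to a single bond. At the saddle point C3, C4, C5 and O1 form a ring of four atoms. New in the product is the oxygen bridge between C4 and C5: C4 now bears O1, its methyl group and the imine nitrogen, C5 bears O1, the amino group and the double bond to C3, and C3 bears two methyl groups at the other end of that double bond.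

The two barriers are taken from the minimum at the reactant end of the path; one level serves throughout, B3LYP-D3(BJ)/def2-SVP, for geometries and harmonic frequencies too; free energies are for an ideal gas at 1 atm, 298.15 K; in this class one molecule passes through the saddle point. A Gibbs free energy of activation adds to the electronic barrier the changes in zero-point energy, thermal enthalpy and, times minus the temperature, entropy. This step's barrier goes from 61.5 kcal/mol in electronic energy to 59.8 kcal/mol in free energy: by -1.7 kcal/mol. Among 244 steps of this class the correction runs from -3.2 kcal/mol to -0.4 kcal/mol in four cases of five, with -1.8 kcal/mol as its median; the step told here lies inside that range. A margin of 1.4 kcal/mol around the electronic barrier less 1.8 kcal/mol took in at least four in five of these steps: keep it for a further step. What the median correction gives here, 59.7 kcal/mol, misses the computed 59.8 kcal/mol by 0.1 kcal/mol: inside the margin.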